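The forecaster could see the drawn reaction, its level and its medium, and the list of bonds that change; it could see no energy, no length and no charge from the calculation.

The reaction as drawn is `[O:7]=[CH2:2].CC(C)[N:3]([NH2:8])[CH3:1]>>[OH:7][CH2:2][CH3:1].[H]/[N:8]=[N:3]/C(C)C`. Partner A is `CC(C)[N:3]([CH3:1])[NH2:8]`, which bears C1, N3, N8 and H8, and partner B is `[CH2:2]=[O:7]`, which bears C2 and O7. In partner A, N3 carries the methyl carbon C1 and an isopropyl group and is joined to N8, which bears H8. Partner B has a double bond from C2 to O7. Reading across the arrow, C2-C1 forms and O7-H8 forms, while N3-C1 breaks and N8-H8 breaks. N3-N8 rises to a double bond and C2-O7 drops to a single bond. The methyl carbon ends up on C2, H8 ends up on O7, and the isopropyl group stays on N3. The reacting atoms C1, N3, N8, H8, O7 and C2 form a ring of six atoms at the transition state.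

The forecaster reasoned that everything would turn on the moving group being a carbon and not a hydrogen. It thought that C1 would have to be bound to N3 and to C2 at the same moment, with poor overlap. That should resemble a forced substitution from the front of a tetrahedral carbon. The forecaster judged that a carbon shift of this kind would cost much more than a hydrogen shift. The forecaster expected the isopropyl group and the carbonyl partner to trim that cost only slightly. From that cost the forecaster inferred a figure for the barrier above the encounter complex. The forecaster pictured C1 roughly midway between N3 and C2, and it guessed a length for C2-C1 to suit. The hydrogen transfer was expected to be the easier one and to run somewhat ahead. It reasoned that O7-H8 would already have closed in by the saddle point. The forecaster concluded that the difficulty of moving a carbon would make the transition state central.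

Now the calculation. For the energies, unless something else is named, an energy here is an electronic energy at ωB97M-V/def2-TZVP on geometries from B3LYP-D3(BJ)/def2-SVP in the gas phase, and a barrier is counted from the complex of the two partners. The whole step comes to a reaction energy of -6.4 kcal/mol in electronic energy between the minima at the two ends of the path at ωB97M-V/def2-TZVP//B3LYP-D3(BJ)/def2-SVP in the gas phase. The climb is the next question. With the saddle point and the minima on both sides kept as optimised at B3LYP-D3(BJ)/def2-SVP, the barrier in electronic energy above the complex of the two partners in the gas phase comes to 69.4 kcal/mol at B3LYP-D3(BJ)/def2-SVP, 78.1 kcal/mol at M06-2X/def2-TZVP and 78.5 kcal/mol at ωB97M-V/def2-TZVP. The blind forecast of 55.0 kcal/mol for the barrier in electronic energy above the complex of the two partners at ωB97M-V/def2-TZVP//B3LYP-D3(BJ)/def2-SVP in the gas phase came out 23.5 kcal/mol too low.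

Next comes the geometry. Two lengths frame the new carbon-carbon bond: C2-C1 at 1.53 Å at the product end of the path and C2-C1 at 2.19 Å at the transition state. The forecast of 2.15 Å for C2-C1 came out 0.04 Å too short, which counts as a hit. The new oxygen-hydrogen bond has its own pair, O7-H8 at 0.98 Å at the product end of the path and O7-H8 at 1.52 Å at the transition state. The forecast of 1.25 Å for O7-H8 came out 0.27 Å too short. The breaking nitrogen-carbon bond shows N3-C1 at 1.46 Å at the reactant end of the path and N3-C1 at 2.33 Å at the transition state. The breaking nitrogen-hydrogen bond shows N8-H8 at 1.03 Å at the reactant end of the path and N8-H8 at 1.07 Å at the transition state.

For the electrons, bond orders are Wiberg bond orders in the IAO basis and charges are IAO charges, at B3LYP-D3(BJ)/def2-SVP. The bond order of O7-H8 at the transition state, 0.17, is smaller than that of C2-C1, 0.44. The bond order of N3-C1 at the transition state, 0.37, is smaller than that of N8-H8, 0.72. The two remaining bonds show a bond order of 1.47 for N3-N8 at the transition state and a bond order of 1.52 for C2-O7. Between the partners, the gap from the HOMO of partner A to the LUMO of partner B at B3LYP-D3(BJ)/def2-SVP, 4.6 eV, is smaller than the gap from the HOMO of partner B to the LUMO of partner A at B3LYP-D3(BJ)/def2-SVP, 8.7 eV. Across the ring, partner A has given up 0.25 e of charge at the transition state, and partner B has taken up 0.25 e of charge at the transition state. C1 itself carries a charge of -0.29 e on C1 at the reactant end of the path and a charge of -0.50 e on C1 at the transition state.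

How far has each bond come? N3-C1 has made 64% of its change in bond order, while C2-C1 has made 44% of its change in bond order. N8-H8 has made 22% of its change in bond order, and O7-H8 has made 19% of its change in bond order. The forecast that the hydrogen transfer would run somewhat ahead of the carbon shift does not hold. Along the path N3-C1 changes before O7-H8, and along the path N8-H8 lags behind N3-C1. The path has a single stage, with a synchronicity of 0.70 at the transition state. On average the four forming and breaking bonds stand at 37% of their change in bond order at the transition state. The blind forecast that the transition state would be central does not hold: this is an early transition state.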